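Look at the reactant `[CH2:8]=[CH:4]/[CH:6]=[CH:7]\[CH2:5]COC` with me, and start with what sits on the reacting atoms. C5 is a methylene carbon that carries H5 and, as its other neighbour, the methoxymethyl group. Next to C5 stands the double bond C7-C6, then the single bond C6-C4, then the terminal double bond C4-C8. What has to happen to reach `[CH3:8]/[CH:4]=[CH:6]\[CH:7]=[CH:5]\COC`? H5-C5 breaks and H5-C8 forms. C5-C7 rises to a double bond and so does C6-C4. C7-C6 drops to a single bond, and C4-C8 drops to a single bond as well.

How high would you put the climb from the structures alone? The forecaster reasoned that a strong bond to hydrogen would be partly given up while the new one would be only partly made. It thought that the methoxymethyl group should act like an alkyl group on C5, and that the ether oxygen should help only weakly. For the reaction energy, the forecaster argued that the product should profit from having two internal double bonds where the reactant has a terminal one. It expected the retained cis arrangement to cost something.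

Now we need a convention: the level is ωB97M-V/def2-TZVP//B3LYP-D3(BJ)/def2-SVP in the gas phase and the energies are given in electronic energy, unless something else is named; a barrier is counted from the reactant at its lowest located minimum. For this saddle point the calculation gives a barrier of 37.1 kcal/mol in electronic energy above the reactant at its lowest located minimum at ωB97M-V/def2-TZVP//B3LYP-D3(BJ)/def2-SVP in the gas phase. On the height of the climb, the blind forecast of 34.0 kcal/mol for the barrier in electronic energy above the reactant at its lowest located minimum at ωB97M-V/def2-TZVP//B3LYP-D3(BJ)/def2-SVP in the gas phase lies 3.1 kcal/mol under the calculated value. The blind forecast of -4.0 kcal/mol for the reaction energy in electronic energy between the separate, relaxed molecules of the two sides at ωB97M-V/def2-TZVP//B3LYP-D3(BJ)/def2-SVP in the gas phase lies 1.1 kcal/mol under the calculated value and counts as a hit.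

Which kind of energy do you quote? With vibrations at rest included, you get a barrier of 34.2 kcal/mol in electronic energy with zero-point energy above the reactant at its lowest located minimum at ωB97M-V/def2-TZVP//B3LYP-D3(BJ)/def2-SVP in the gas phase. Next comes a barrier of 33.4 kcal/mol in enthalpy above the reactant at its lowest located minimum at ωB97M-V/def2-TZVP//B3LYP-D3(BJ)/def2-SVP in the gas phase. The free energy of activation is the free energy of the saddle point minus that of the reactant, thermal and entropy terms included. Here it appears as a barrier of 36.1 kcal/mol in free energy (harmonic, 1 atm) above the reactant at its lowest located minimum at ωB97M-V/def2-TZVP//B3LYP-D3(BJ)/def2-SVP in the gas phase. Treat the low modes differently and you find a barrier of 35.4 kcal/mol in free energy (low modes after Grimme, 1 atm) above the reactant at its lowest located minimum at ωB97M-V/def2-TZVP//B3LYP-D3(BJ)/def2-SVP in the gas phase.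

What do other levels say on the same geometries? In short, with the saddle point and the minima on both sides kept as optimised at B3LYP-D3(BJ)/def2-SVP, the barrier in electronic energy above the reactant at its lowest located minimum in the gas phase comes to 33.2 kcal/mol at B3LYP-D3(BJ)/def2-SVP, 36.5 kcal/mol at B3LYP/6-31G(d), 36.6 kcal/mol at ωB97X-D/6-311+G(d,p), 37.0 kcal/mol at ωB97X-D/def2-TZVP and 37.1 kcal/mol at ωB97M-V/def2-TZVP. And a solvent model? At one end of the media tried, going from the gas phase to a conductor-like polarizable continuum model of acetonitrile at B3LYP-D3(BJ)/def2-SVP, in electronic energy, moves the barrier, counted from the reactant at its lowest located minimum, by 0.5 kcal/mol, which counts as about the same. At the other end, going from the gas phase to the SMD (solvation model based on density) continuum model of toluene at B3LYP-D3(BJ)/def2-SVP, in electronic energy, moves the barrier, counted from the reactant at its lowest located minimum, by 0.0 kcal/mol, which counts as about the same.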